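Notes to self on the ring opening of `CC[O:7][C@H:1]1C[C@H:2]1C` to `CC[O+:7]=[C-:1]C[CH2:2]C`.

Start from the drawing. C1 is a ring carbon of a three-membered ring. It bears the ethoxy oxygen O7 and the hydrogen H1. C2 is the neighbouring ring carbon and bears a methyl group; an unlabelled methylene closes the ring. Going to the product, C1-C2 breaks, C1-H1 breaks and C2-H1 forms. C1 is then left with only two neighbours, O7 and the methylene carbon, and the product is drawn with a formal minus on C1 and a formal plus on O7. The drawn O7-C1 bond rises to a double bond. The reacting atoms C1, C2 and H1 make a ring of three atoms at the saddle point.

What would one guess from this alone? The forecaster reasoned that the step is the reverse of a carbene inserting into a carbon-hydrogen bond. It reasoned that the oxygen lone pair would feed the divalent carbon, yet it still expected the step to cost a lot of energy. The forecaster assumed that the reverse insertion should need little, so the forward barrier should be the reaction energy plus a small extra. On the sequence, the forecaster argued that the ring bond should stretch and weaken while H1 still sat on C1, and that H1 would swing over to C2 only afterwards. The forecaster therefore expected a product-like saddle point and a path with ring cleavage and then hydrogen shift through one saddle.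

Conventions for what comes now: energies are given in electronic energy at B3LYP-D3(BJ)/def2-SVP in the gas phase, unless something else is named, and a barrier is counted from the minimum at the reactant end of the path; by bond order is meant the Wiberg bond order in the IAO basis, by charge the IAO charge.

How high is the top? The calculation gives a 56.2 kcal/mol barrier in electronic energy above the minimum at the reactant end of the path at B3LYP-D3(BJ)/def2-SVP in the gas phase, and beside it a 56.7 kcal/mol barrier in electronic energy above the minimum at the reactant end of the path at ωB97M-V/def2-TZVP//B3LYP-D3(BJ)/def2-SVP in the gas phase. On the height: the blind forecast of 58.0 kcal/mol for the barrier in electronic energy above the minimum at the reactant end of the path at B3LYP-D3(BJ)/def2-SVP in the gas phase came out 1.8 kcal/mol too high, which counts as a hit.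

Where on the path does the top sit? At this level the transition state lies at 43% of the stretch of the path in which the bonds change. On the position: the blind forecast that the transition state would be late does not hold: the transition state is central.

Now walk along and look at H1 between its two carbons, just past the top: at 49% of the stretch of the path in which the bonds change the energy at B3LYP-D3(BJ)/def2-SVP is 55.0 kcal/mol, with C2-H1 at 1.27 Å (bond order 0.54), C1-H1 at 1.42 Å (0.38), C1-C2 at 1.97 Å (0.39).

On the sequence: the blind forecast that C1-C2 would change before C1-H1 along the path stays open: the calculation does not settle it. On the form of the path: the forecast that the path would run in two stages does not hold: the path has a single stage.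

Next thing to check is the product end: where H1 stands relative to C1 and C2, how wide the former ring bond is, and what energy the opened chain keeps. At this level, at 97% of the stretch of the path in which the bonds change the energy at B3LYP-D3(BJ)/def2-SVP is 39.0 kcal/mol, with C2-H1 at 1.11 Å (bond order 0.91), C1-H1 at 2.11 Å (0.04), C1-C2 at 2.24 Å (0.10). On the reverse insertion: at this level it needs more energy than the small extra that the forecaster assumed.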